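I begin with what the forecaster had in front of it. It could see the structures, the bonds that change, the level and the medium. It could see no number from the calculation. I write the step down as drawn: `O=S(c1ccc(cc1)F)(=O)C[C@:7](C(Nc1cc(c(C#N)cc1)C(F)(F)F)=O)([O:8][C:5](C)=[O:3])[CH2:6]c1ccc(OC(F)(F)F)cc1>>[O:8]=[C:5](C)[OH:3].c1c(ccc(c1)OC(F)(F)F)/[CH:6]=[C:7](\CS(=O)(c1ccc(cc1)F)=O)C(Nc1cc(C(F)(F)F)c(cc1)C#N)=O`.

The drawing shows a loss of acetic acid from an acetate.

I read the drawing. C7 carries O8, the amide carbonyl and the sulfonylmethyl group. C6 is the benzylic carbon joined to C7, and it bears H6. O8 is joined to C5, and C5 carries O3 as its double-bonded oxygen. Now the changes. O3-H6 forms. O8-C7 breaks. C6-H6 breaks. C7-C6 becomes double. C5-O3 drops to a single bond. C5-O8 becomes double.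

Now the forecaster's reasoning. The forecaster pictured an acetate-like unit pulling away from a carbon with partial positive charge. It expected a tertiary centre to help such a charge. It reasoned that the amide carbonyl and the sulfonylmethyl group resist cation character, so the tertiary advantage should shrink. The forecaster argued that a benzylic, somewhat acidified H6 should offset part of this. It expected conjugation of the new alkene with the aryl ring and the amide to do the same. The forecaster concluded that the barrier should come from this balance. It expected O8-C7 to be stretched, though less than at a carbon that strongly stabilizes a cation. The forecaster reasoned that C6 is benzylic and C7 resists charge, so the proton should stand close to O3.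

I turn to the calculation.

The neural network potential OrbMol v2 yielded structures and energies. The potential mimics ωB97M-V/def2-TZVPD. A small network taught on related steps at the potential's target DFT level corrected each electronic energy.

The measure is gas-phase electronic energy, from the path's first minimum.

I ask about the products. The calculation gives an energy of reaction of 8.0 kcal/mol from the first minimum to the last, with the products together as one complex. Then the height. This step carries a 47.1 kcal/mol barrier. The blind forecast of 42.0 kcal/mol for the barrier ended up 5.1 kcal/mol too low. The barrier belongs to one initial conformer.

Now the bonds. Wiberg bond orders stem from GFN2-xTB. The acetate carbon shows C5-O3 with a bond order of 1.37 at the transition state beside C5-O8 with a bond order of 1.51. The other carbons show C7-C6 with a bond order of 1.33 and C6-H6 with a bond order of 0.48. The two remaining bonds show O8-C7 with a bond order of 0.22 and O3-H6 with a bond order of 0.31.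

Now the lengths, with the bond that breaks at C7. I read an O8-C7 distance of 1.44 Å at the start of the path, then an O8-C7 distance of 2.12 Å in the transition structure. The forecast of 2.15 Å for O8-C7 ended up 0.03 Å too long.

Next, the carbon side of the proton. I read a C6-H6 distance of 1.09 Å in the path's first minimum, then a C6-H6 distance of 1.28 Å at the transition state.

The oxygen side remains. I read an O3-H6 distance of 0.97 Å at the end of the path, then an O3-H6 distance of 1.37 Å at the saddle. The guess of 1.25 Å for O3-H6 proved 0.12 Å too short. The electronic energies include no zero-point energy, and a hydrogen moves in this step. The drawing leaves out a hydrogen bond from a hydrogen on nitrogen to O3, present at the saddle point.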